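Study note, one step: `C[N:4]=[N+:3]=[N-:2].C[C:5]#[C:8]c1ccc(C#N)cc1>>C[n:4]1[n:3][n:2][c:5](C)[c:8]1-c1ccc(C#N)cc1`.

First, the forecaster thought that a plain azide meeting an internal alkyne with substituents at both ends would face a high barrier. The forecaster reasoned that the cyano-bearing aryl ring could stabilise negative charge building at C8, and it reasoned that the methyl group could stabilise positive character at C5. From that it expected N2-C5 to be the shorter forming bond at the transition state. The forecaster assumed that N4-C8 would stay the longer one, since it would engage the substituted azide nitrogen. Both forming bonds should stay long at the transition state, and the new ring should appear only after it. The forecaster weighed that against the barrier and the exothermic product, and it concluded that the transition state would be central.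

Now the structures as drawn. The azide chain runs N4, N3, N2, and the triple bond joins C5 and C8. N4 carries a methyl group and N2 is the open end of the chain. C5 carries a methyl group and C8 the cyanophenyl ring. N4-C8 and N2-C5 are the two bonds that form. The labels fix the pairing: the methylated nitrogen meets the aryl-bearing carbon, and the open end of the azide meets the methyl-bearing carbon. The product has a five-membered ring of three nitrogens and two carbons.

The step drawn here, read from left to right, is a 1,3-dipolar cycloaddition of an azide to an alkyne.

Partner A is `C[N:4]=[N+:3]=[N-:2]`, which bears N2, N3 and N4, and partner B is `C[C:5]#[C:8]c1ccc(C#N)cc1`, which bears C5 and C8.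

The transition state of this step carries a single imaginary frequency of 415i cm-1. At the methyl end of the alkyne, the optimised structure has an N2-C5 distance of 2.13 Å at the transition state; the forecast of 2.20 Å for N2-C5 came out 0.07 Å too long, which counts as a hit. At the aryl end it has an N4-C8 distance of 2.23 Å; the forecast of 2.35 Å for N4-C8 came out 0.12 Å too long, which counts as a hit. For scale, the finished ring has an N2-C5 distance of 1.36 Å at the product end of the path and an N4-C8 distance of 1.37 Å.

Now the bonds themselves. By bond order is meant the Wiberg bond order in the IAO basis, by charge the IAO charge, at B3LYP-D3(BJ)/def2-SVP. Across the two new contacts the transition state has an N2-C5 bond order of 0.31 at the transition state and an N4-C8 bond order of 0.25. Inside the partners it has an N3-N2 bond order of 2.10 and a C8-C5 bond order of 2.41. Turning to the vibration, N2-C5 makes up 66% of the stretching of the two forming bonds in the imaginary mode, and N4-C8 makes up 34% of the stretching of the two forming bonds in the imaginary mode. As for progress, N2-C5 has made 23% of its change in bond order at the transition state, and N4-C8 has made 20% of its change in bond order. The two forming bonds have made 22% of their change in bond order on average. The blind forecast that the transition state would be central does not hold: the saddle point is early. Along the path the bonds change in one stage.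

Then the frontier orbitals of the separate partners. Partner A shows the HOMO of partner A at -7.0 eV at B3LYP-D3(BJ)/def2-SVP and the LUMO of partner A at -0.8 eV at B3LYP-D3(BJ)/def2-SVP. Partner B shows the HOMO of partner B at -6.7 eV at B3LYP-D3(BJ)/def2-SVP and the LUMO of partner B at -2.0 eV at B3LYP-D3(BJ)/def2-SVP. The gap from the HOMO of partner B to the LUMO of partner A at B3LYP-D3(BJ)/def2-SVP, 6.0 eV, is larger than the gap from the HOMO of partner A to the LUMO of partner B at B3LYP-D3(BJ)/def2-SVP, 5.1 eV.

Now the energies. What follows is electronic energy at ωB97M-V/def2-TZVP on geometries from B3LYP-D3(BJ)/def2-SVP in the gas phase wherever nothing else is named, with each barrier counted from the complex of the two partners. Over the whole step, the calculation gives a reaction energy in electronic energy between the minima at the two ends of the path at ωB97M-V/def2-TZVP//B3LYP-D3(BJ)/def2-SVP in the gas phase that comes to -67.5 kcal/mol.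

Continuum media come next. Going from the gas phase to a conductor-like polarizable continuum model of acetonitrile at B3LYP-D3(BJ)/def2-SVP, in electronic energy, moves the barrier, counted from the complex of the two partners, by 0.6 kcal/mol, which counts as about the same. Going from the gas phase to a conductor-like polarizable continuum model of toluene at B3LYP-D3(BJ)/def2-SVP, in electronic energy, moves the barrier, counted from the complex of the two partners, by 0.3 kcal/mol, which counts as about the same.

Last, the climb itself. The barrier in electronic energy above the complex of the two partners in the gas phase, always with the saddle point and the minima on both sides as optimised at B3LYP-D3(BJ)/def2-SVP, comes to 21.6 kcal/mol at B3LYP-D3(BJ)/def2-SVP, 20.6 kcal/mol at B3LYP-D3(BJ)/6-31G(d), 23.5 kcal/mol at B3LYP-D3(BJ)/def2-TZVP, 25.4 kcal/mol at M06-2X/6-311+G(d,p) and 24.9 kcal/mol at ωB97M-V/def2-TZVP. The blind forecast of 27.0 kcal/mol for the barrier in electronic energy above the complex of the two partners at ωB97M-V/def2-TZVP//B3LYP-D3(BJ)/def2-SVP in the gas phase came out 2.1 kcal/mol too high.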